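Question: for the ring opening of `CCC12C=C(O)N1N2` to `CCc1cc(O)n[nH]1`, state what happens in the step and how the calculated barrier depends on the level at which the energy is evaluated.

Answer. Start with the groups around the reacting atoms, using the labelled reaction `CC[C:2]12[CH:4]=[C:8](O)[N:5]1[NH:9]2>>CC[c:2]1[cH:4][c:8](O)[n:5][nH:9]1`. C2 carries the ethyl group and is bonded to three further atoms: the ring carbon C4 and both nitrogens, N5 and N9. C8 carries the hydroxyl group, is drawn with a double bond to C4, and is bonded to N5. N9 bears a hydrogen and is joined to N5. The reactant is therefore bicyclic: C2, N5 and N9 make up a three-membered ring, while C2, C4, C8 and N5 make up a four-membered ring, and the two rings share the bond C2-N5.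

In the product every one of these five atoms is still present, but they now lie in one five-membered ring, with the ethyl group still on C2, the hydroxyl group still on C8 and the hydrogen still on N9. Only one bond has to go for this: C2-N5 breaks. No new bond between atoms is drawn. At the saddle point the atoms of the breaking bond, C2 and N5, form a ring of three atoms with N9, while the bonds that change in the Kekulé form make up the four-membered ring of C2, C4, C8 and N5.

The saddle point and the minima on both sides were optimised at B3LYP-D3(BJ)/def2-SVP; the other levels are single points on those geometries. The open questions are these. How high is the barrier at the level of the geometries? What do the other levels give for it, and what does the dispersion term do? How does the reaction energy come out at each level?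

A convention is needed before any energy: unless something else is named, an energy here is an electronic energy at B3LYP-D3(BJ)/def2-SVP in the gas phase, and a barrier is counted from the minimum at the reactant end of the path.

On the barriers, the calculation finds that with the saddle point and the minima on both sides kept as optimised at B3LYP-D3(BJ)/def2-SVP, the barrier in electronic energy above the minimum at the reactant end of the path in the gas phase comes to 18.5 kcal/mol at B3LYP-D3(BJ)/def2-SVP, 18.7 kcal/mol at B3LYP/def2-SVP, 21.8 kcal/mol at M06-2X/def2-TZVP and 19.9 kcal/mol at ωB97M-V/def2-TZVP.

Next come the reaction energies. At the level of the geometries the calculation gives a reaction energy of -82.1 kcal/mol in electronic energy between the minima at the two ends of the path at B3LYP-D3(BJ)/def2-SVP in the gas phase. Leaving the dispersion term out gives a reaction energy of -82.0 kcal/mol in electronic energy between the minima at the two ends of the path at B3LYP/def2-SVP//B3LYP-D3(BJ)/def2-SVP in the gas phase. The third level gives a reaction energy of -75.6 kcal/mol in electronic energy between the minima at the two ends of the path at M06-2X/def2-TZVP//B3LYP-D3(BJ)/def2-SVP in the gas phase. The fourth gives a reaction energy of -75.5 kcal/mol in electronic energy between the minima at the two ends of the path at ωB97M-V/def2-TZVP//B3LYP-D3(BJ)/def2-SVP in the gas phase.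

Now the shifts of the barrier against the level of the geometries, in the same order. For the dispersion term, the calculation finds that at B3LYP-D3(BJ)/def2-SVP, in electronic energy, the D3(BJ) dispersion term moves the barrier, counted from the minimum at the reactant end of the path, by 0.2 kcal/mol, which counts as about the same. Going from B3LYP-D3(BJ)/def2-SVP to M06-2X/def2-TZVP//B3LYP-D3(BJ)/def2-SVP, in electronic energy in the gas phase, raises the barrier, counted from the minimum at the reactant end of the path, by 3.3 kcal/mol. Going from B3LYP-D3(BJ)/def2-SVP to ωB97M-V/def2-TZVP//B3LYP-D3(BJ)/def2-SVP, in electronic energy in the gas phase, raises the barrier, counted from the minimum at the reactant end of the path, by 1.4 kcal/mol.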